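In `[BH3-:7][NH3+:9].N#Cc1ccc([C:4](C2CC2)=[O:5])cc1>>[BH2:7][NH2:9].N#Cc1ccc([C@@H:4](C2CC2)[OH:5])cc1`, the carbonyl carbon C4 carries a cyclopropyl group and a benzene ring with a cyano group para to C4, and a double bond joins it to O5. The step drawn here, read from left to right, is a transfer of two hydrogens from an amine borane to a carbonyl group. The amine borane, `[BH3-:7][NH3+:9]`, has a single bond between B7 and N9, with three hydrogens on each of these atoms. B7 bears the formal negative charge and N9 the formal positive charge. H7 is one of the hydrogens on B7, and H9 is one of those on N9. In the ketone, `N#Cc1ccc([C:4](C2CC2)=[O:5])cc1`, C4 has no hydrogen, and O5 has no partner other than C4. H7 passes from B7 to C4: B7-H7 breaks and H7-C4 forms. H9 passes from N9 to O5: H9-N9 breaks and H9-O5 forms. C4-O5 drops to a single bond. The boron-nitrogen product, `[BH2:7][NH2:9]`, has two hydrogens on B7, two on N9 and no formal charge on either atom. The other product, `N#Cc1ccc([C@H:4]([OH:5])C2CC2)cc1`, is an alcohol with O5 and H9 as its hydroxyl group. C4 is a stereocentre there, drawn as a single configuration. Every barrier here is an electronic energy at B3LYP-D3(BJ)/def2-SVP; as its zero a barrier has the separated molecules; no structure was relaxed in a solvent model: each such model acts on the gas-phase geometries as they are. From the gas phase to a conductor-like polarizable continuum model of acetonitrile this step's barrier goes from 2.2 kcal/mol to 11.6 kcal/mol, and the shift is +9.4 kcal/mol. Among the steps counted for the class, 62 in all, the same change of medium shifts the barrier by +9.6 kcal/mol in the median, and by +8.3 kcal/mol to +10.7 kcal/mol in eight of ten; this step is one of the counted; it lies within that span. Where a further step of this class comes in, its barrier in the gas phase plus 9.6 kcal/mol stands for the one in the conductor-like model of acetonitrile, in most cases within 1.3 kcal/mol, the span's greatest distance from the median; the margin takes up the spread of the shift: how near a continuum model comes to a real solvent is another matter. Taking this step as the case, 2.2 kcal/mol plus 9.6 kcal/mol is 11.8 kcal/mol, while the conductor-like model of acetonitrile gives 11.6 kcal/mol, and that leaves 0.2 kcal/mol, inside the margin; with nothing added the gap would be 9.4 kcal/mol.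

How often such an estimate holds was counted on some computed cases of the class; for further cases it may hold less often.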